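`C=[C:8]=[C:4](O)[C:5]1(C)O[CH2:7]1`

The reactant `C=[C:8]=[C:4]([OH:1])[C:5]1(C)CO1` joins two functional groups at one bond. C4 is an allene carbon that carries a hydroxyl group, whose oxygen is O1, and it is doubly bonded to C8, which is in turn doubly bonded to a terminal methylene group. C5, the neighbour of C4, is a ring carbon of a three-membered cyclic ether and bears a methyl group; the other ring carbon, C7, is a methylene group.

Two rearrangements of this skeleton are compared. In channel 2, `C=[C:8]=[C:4]([OH:1])[C:5]1(C)CO1>>[H]/[O+:1]=[C-:4]/[C:8](=C)[C:5]1(C)CO1`, C5-C8 forms and C5-C4 breaks, the three-membered ether ring stays as drawn, and the product is written with a formal negative charge on C4 and a formal positive charge on O1. In channel 1, `C=[C:8]=[C:4](O)[C:5]1(C)O[CH2:7]1>>C=[C:8]1[C:4](O)=[C:5](C)O[CH2:7]1`, C7-C8 forms and C5-C7 breaks, and the product `C=[C:8]1[CH2:7]O[C:5](C)=[C:4]1O` contains a five-membered ring in which C5-C4 rises to a double bond and C4-C8 drops to a single bond.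

The forecaster reasoned that channel 1 would release the energy stored in the small ring and would trade a cumulated pair of double bonds for a conjugated arrangement. It thought that the ring oxygen would help to carry positive charge developing on C5. For channel 2 the forecaster argued that nothing of the ring would be released and that a divalent carbon would be generated. It reasoned that such shifts should be easy in the reverse direction, so that the forward saddle point should lie near a very high product. The forecaster expected that channel 1 would have the lower barrier by a clear margin.

On conventions, the level is B3LYP-D3/TZVP in the gas phase and the energies are given in electronic energy, unless something else is named; a barrier is counted from the reactant as the data set optimised it on its own. The energies are the RGD1 data set's own, at B3LYP-D3/TZVP; the set assigned each saddle point to its reaction with a trained classifier and reports no path followed from any of them at a DFT level; bond orders and charges are ours, at B3LYP-D3(BJ)/def2-SVP on the data set's geometries. As to which channel comes out beneath the other, the blind forecast that channel 1 would have the lower barrier holds: the barrier in electronic energy at B3LYP-D3/TZVP in the gas phase (above the reactant as the data set optimised it on its own) on channel 2, 68.1 kcal/mol, is higher than that on channel 1, 48.5 kcal/mol. For the size of the separation, the blind forecast of 17.0 kcal/mol for the gap by which channel 1 would lie below the other, both barriers taken in electronic energy at B3LYP-D3/TZVP in the gas phase (above the reactant as the data set optimised it on its own), came out 2.6 kcal/mol too small.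

The geometries come next. In channel 2 the reacting atoms form a ring of three atoms at the saddle point, and the optimised structure has C5-C8 at 1.93 Å and C5-C4 at 1.93 Å at the transition state of channel 2. On its position, the transition state of channel 2 is central. The product side adds a reaction energy on channel 2 of 26.8 kcal/mol in electronic energy at B3LYP-D3/TZVP in the gas phase (between the molecules of the two sides, each as the data set optimised it on its own). At this level the saddle point lies further above the product, and the reverse shift is harder, than the forecaster expected. In channel 1 the reacting atoms form a ring of four atoms, and the calculation finds C7-C8 at 2.38 Å and C5-C7 at 1.91 Å at the transition state of channel 1. Here the transition state of channel 1 is early. This channel has a reaction energy on channel 1 of -37.3 kcal/mol in electronic energy at B3LYP-D3/TZVP in the gas phase (between the molecules of the two sides, each as the data set optimised it on its own).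

From the common reactant, the barrier in electronic energy at B3LYP-D3/TZVP in the gas phase (above the reactant as the data set optimised it on its own) of channel 2 lies 19.6 kcal/mol above that of channel 1. Accordingly, channel 1 has the lower barrier of the two channels told here.

What remains is the distribution of charge over the reacting atoms; the charges are IAO charges and the bond orders are of Wiberg's kind, in the IAO basis, at B3LYP-D3(BJ)/def2-SVP on the data set's geometries. C8 receives the new bond in both channels, and the charge on C8 at the transition state of channel 2, 0.08 e, is more positive than that at the transition state of channel 1, -0.07 e. Does the charge on C8 go along with the barrier here? In this pair the lower barrier in electronic energy at B3LYP-D3/TZVP in the gas phase goes with the more negative charge on C8 at the transition state.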